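I start with the drawings. The two reactants are `O=[N+]([O-])c1cccc([C@@H]2C=CC2)c1` and `C1=C[C@H](Cc2ccccc2)C1`. Each has a four-membered ring with one double bond. The reacting atoms carry the same labels in both, and I take them from `O=[N+]([O-])c1cccc([C@@H:2]2[CH:8]=[CH:3][CH2:4]2)c1>>O=[N+]([O-])c1cccc(/[CH:2]=[CH:8]/[CH:3]=[CH2:4])c1`. C2-C4 breaks. C2-C8 rises to a double bond. C3-C4 rises to a double bond. C8-C3 drops to a single bond. The ring opens to a diene, a chain of four carbons.

Now the one change. It sits on C2, an atom that loses a bond. In the 3-nitrophenyl member the ring is joined straight to C2, and its nitro group stands meta to that link. In the benzyl member a methylene stands between C2 and the ring. Nothing else differs.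

What would a forecaster make of that from the structures alone? The forecaster reasoned that an aryl ring on C2 could overlap with the orbital developing there. The forecaster thought that a benzyl group would offer only weak help and no direct conjugation. The meta nitro group was expected to weaken that conjugation slightly and leave it in place. The aryl diene should also be the more strongly conjugated product, and part of that gain should already be felt at the transition state. The forecaster concluded that the 3-nitrophenyl member would have the lower barrier, and it guessed a definite size for the gap.

What follows is electronic energy at ωB97M-V/def2-TZVP on geometries from B3LYP-D3(BJ)/def2-SVP in the gas phase wherever nothing else is named, with each barrier counted from the reactant at its lowest located minimum. The blind forecast that the 3-nitrophenyl member would have the lower barrier holds: the barrier in electronic energy above the reactant at its lowest located minimum at ωB97M-V/def2-TZVP//B3LYP-D3(BJ)/def2-SVP in the gas phase for the benzyl member, 35.7 kcal/mol, is higher than that for the 3-nitrophenyl member, 31.9 kcal/mol. On the size of the gap, the blind forecast of 3.0 kcal/mol for the gap by which the 3-nitrophenyl member would lie below the other, both barriers taken in electronic energy above the reactant at its lowest located minimum at ωB97M-V/def2-TZVP//B3LYP-D3(BJ)/def2-SVP in the gas phase, came out 0.8 kcal/mol too small, which counts as a hit. Going from the benzyl member to the 3-nitrophenyl member, the barrier in electronic energy above the reactant at its lowest located minimum at ωB97M-V/def2-TZVP//B3LYP-D3(BJ)/def2-SVP in the gas phase of the 3-nitrophenyl member lies 3.8 kcal/mol below that of the benzyl member.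

Now I look at the two transition states. The bond to ask about is C2-C4, at the carbon that bears the group. C2-C4 at the transition state of the benzyl member, 2.15 Å, and that bond at the transition state of the 3-nitrophenyl member, 2.15 Å, are about the same.

Next I ask how far each step has come at its saddle point. By bond order is meant the Wiberg bond order in the IAO basis, at B3LYP-D3(BJ)/def2-SVP. The transition state is central in both members.

Where does each step end? The reaction energy in electronic energy between the separate, relaxed molecules of the two sides at ωB97M-V/def2-TZVP//B3LYP-D3(BJ)/def2-SVP in the gas phase for the benzyl member, -9.8 kcal/mol, is higher than that for the 3-nitrophenyl member, -11.4 kcal/mol.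

I take one last look at the two barriers. The barrier in electronic energy above the reactant at its lowest located minimum at B3LYP-D3(BJ)/def2-SVP in the gas phase for the 3-nitrophenyl member, 28.0 kcal/mol, is lower than that for the benzyl member, 33.4 kcal/mol.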